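Let us start with what the forecaster could see. It could see the two structures and the bonds that change, and it could see no number from the calculation. We write the same thing on our board: `COC[N:9]=[N+:6]=[N-:1].C[C:8](C)=[CH:2]OC(F)(F)F>>COC[N:9]1[N:6]=[N:1][C:8](C)(C)[C@H:2]1OC(F)(F)F`.

As drawn, from left to right, this step is a 1,3-dipolar cycloaddition of an azide to an alkene.

Partner A is `COC[N:9]=[N+:6]=[N-:1]`, which bears N1, N6 and N9, and partner B is `C[C:8](C)=[CH:2]OC(F)(F)F`, which bears C2 and C8.

We begin by reading the drawing. On the azide, N9 carries the methoxymethyl group, N1 is the terminal nitrogen and N6 stands between them. On the alkene, C2 carries one hydrogen and the trifluoromethoxy group, while C8 carries two methyl groups. Two bonds form, N9-C2 and N1-C8, and the product holds a ring of five atoms: N9, N6, N1, C8 and C2. In the drawing, C2-C8 drops to a single bond, and N9-N6 drops to a single bond too.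

Now we follow the forecaster through the drawing. The forecaster thought the trifluoromethoxy group would donate less density into the double bond than an ordinary alkoxy group, and it reasoned that the orbital gap between alkene and azide would be wider on that account. It expected the two methyl groups on C8 to impede the approach of the azide to that carbon. The forecaster reasoned that tying two molecules into one tight cyclic arrangement would cost entropy, and that this loss would count in the free energy. The forecaster concluded that all of this would push the barrier up. For the lengths, the forecaster reasoned that N1 would be the electrophilic end of the azide and that C8 would be the nucleophilic end of the alkene. It expected both new bonds to be extended at the transition state, with N1-C8 a little the shorter of the two. The transition state should be central, sitting midway along the path.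

Now we turn to the calculation, and we take the geometry of the pass itself. The optimised transition state has a single imaginary frequency of 391i cm-1, and along the path the bonds change in one stage. How long are the two new bonds there? On the carbon bearing the oxygen we find N9-C2 measuring 2.17 Å at the transition state. The forecast of 2.30 Å for N9-C2 proved 0.13 Å too long, which counts as a hit. At the other end of the azide we find N1-C8 measuring 2.08 Å. The forecast of 2.15 Å for N1-C8 proved 0.07 Å too long, which counts as a hit. For scale, we write beside these two N9-C2 measuring 1.42 Å at the product end of the path and N1-C8 measuring 1.49 Å.

Lengths give one view of the structure, and electron counts give another, which needs one convention on the board. Bond orders are Wiberg bond orders in the IAO basis and charges are IAO charges, at B3LYP-D3(BJ)/def2-SVP. The new bonds carry a bond order of 0.32 for N9-C2 at the transition state and a bond order of 0.38 for N1-C8. Alongside them stand a bond order of 1.41 for N9-N6, a bond order of 1.45 for C2-C8 and a bond order of 2.06 for N6-N1. How far have the new bonds come? N9-C2 has covered 30% of the way to its product bond order, and N1-C8 has covered 39% of the way to its product bond order. The calculation assigns the structure a synchronicity of 0.87 at the transition state. Where on the path does all this place us? The two forming bonds have made 35% of their change in bond order on average at the transition state. The blind forecast that the transition state would be central does not hold: this is an early transition state.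

Next come the orbitals of the two separate partners. Which pair of frontier orbitals stands closer? The gap from the HOMO of partner B to the LUMO of partner A at B3LYP-D3(BJ)/def2-SVP, 5.9 eV, is smaller than the gap from the HOMO of partner A to the LUMO of partner B at B3LYP-D3(BJ)/def2-SVP, 7.5 eV.

That leaves the height of the pass, and here we need our convention for energies. Energies are given in free energy (harmonic, 1 M) at ωB97M-V/def2-TZVP//B3LYP-D3(BJ)/def2-SVP in the gas phase and a barrier is counted from the separated molecules, unless something else is named. Let us begin with the electronic climb and ask what each partner pays for it. The 23.8 kcal/mol of electronic energy to distort partner A, the 11.4 kcal/mol of electronic energy to distort partner B and the electronic interaction energy of -20.9 kcal/mol between them add up to the barrier of 14.3 kcal/mol in electronic energy above the separated molecules at B3LYP-D3(BJ)/def2-SVP in the gas phase. Between the two ends of the step stands a reaction energy of -19.7 kcal/mol between the separate, relaxed molecules of the two sides, in free energy (harmonic, 1 M) at ωB97M-V/def2-TZVP//B3LYP-D3(BJ)/def2-SVP in the gas phase. Now we line up the free-energy climb across the methods. One set of structures, the saddle point and the minima on both sides as optimised at B3LYP-D3(BJ)/def2-SVP, gives a barrier in free energy (harmonic, 1 M) above the separated molecules in the gas phase of 27.8 kcal/mol at B3LYP-D3(BJ)/def2-SVP, 36.1 kcal/mol at B3LYP/6-31G(d), 33.7 kcal/mol at M06-2X/6-311+G(d,p), 34.4 kcal/mol at ωB97X-D/6-311+G(d,p) and 35.2 kcal/mol at ωB97M-V/def2-TZVP. The blind forecast of 31.0 kcal/mol for the barrier in free energy (harmonic, 1 M) above the separated molecules at ωB97M-V/def2-TZVP//B3LYP-D3(BJ)/def2-SVP in the gas phase proved 4.2 kcal/mol too low.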